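A: Start with the drawn structures. The hydroxy member is `O[C:1]1([CH2:6][C:4]#[N:2])C[CH2:3]1` and the hydrogen member is `C1[CH2:3][CH:1]1[CH2:6][C:4]#[N:2]`. Each has a three-membered ring with a cyanomethyl arm on C1. The varied group sits on C1 itself.

B: What has to happen in each?

A: H3, C3, C1, C6, C4 and N2 make a ring of six atoms. C3-H3 breaks. N2-H3 forms. The link from C1 to C6 is cut, which sets free a cyclopropene and `C=C=N`. C1 is an atom that gives up a bond.

B: What would one expect from the hydroxy group there?

A: The forecaster reasoned that C1 would take on some positive character while its bond to the arm stretches. It reasoned that an oxygen lone pair would feed density into that site and into the growing ring double bond. The forecaster thought that the carbinol centre would weaken the carbon-carbon bond to be cut. It also expected the oxygen to steady the product alkene a little. The forecaster concluded that the hydroxy member should have the easier climb, and that the gap should stay small.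

B: On what footing are the energies?

A: The convention comes once: unless something else is named, an energy here is an electronic energy at ωB97M-V/def2-TZVP on geometries from B3LYP-D3(BJ)/def2-SVP in the gas phase, and a barrier is counted from the minimum at the reactant end of the path. On the direction, the blind forecast that the hydroxy member would have the lower barrier holds: the barrier in electronic energy above the minimum at the reactant end of the path at ωB97M-V/def2-TZVP//B3LYP-D3(BJ)/def2-SVP in the gas phase for the hydroxy member, 87.8 kcal/mol, is lower than that for the hydrogen member, 89.1 kcal/mol. The calculation gives the difference directly: the barrier in electronic energy above the minimum at the reactant end of the path at ωB97M-V/def2-TZVP//B3LYP-D3(BJ)/def2-SVP in the gas phase of the hydroxy member lies 1.3 kcal/mol below that of the hydrogen member. On its size, the blind forecast of 3.0 kcal/mol for the gap by which the hydroxy member would lie below the other, both barriers taken in electronic energy above the minimum at the reactant end of the path at ωB97M-V/def2-TZVP//B3LYP-D3(BJ)/def2-SVP in the gas phase, came out 1.7 kcal/mol too large, which counts as a hit.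

B: Now the transition states. C1 bears the change. What about its bond to C6?

A: A definition comes before that: by bond order is meant the Wiberg bond order in the IAO basis, by charge the IAO charge, at B3LYP-D3(BJ)/def2-SVP. The calculation finds that the share of its change in bond order that C6-C1 has made at the transition state of the hydrogen member, 75%, and the share of its change in bond order that C1-C6 has made at the transition state of the hydroxy member, 78%, are about the same.

B: And the hydrogen transfer?

A: For the bond that gives up H3, the share of its change in bond order that C3-H3 has made at the transition state of the hydrogen member, 76%, is larger than that at the transition state of the hydroxy member, 66%. For the bond that receives it, the share of its change in bond order that N2-H3 has made at the transition state of the hydroxy member, 63%, is smaller than that at the transition state of the hydrogen member, 72%. Within the hydrogen member, C3-H3 and C6-C1 are about equally far along at the transition state of the hydrogen member. As to position on the path, the transition state is late in both members.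

B: Where does the charge sit on the carbon that carries the group?

A: The calculation gives that the charge on C1 at the transition state of the hydrogen member, -0.10 e, is more negative than that at the transition state of the hydroxy member, 0.24 e. On the departing methylene carbon, the charge on C6 at the transition state of the hydroxy member, -0.44 e, is more negative than that at the transition state of the hydrogen member, -0.39 e. For the moving hydrogen, the charge on H3 at the transition state of the hydrogen member, 0.23 e, and that at the transition state of the hydroxy member, 0.23 e, are about the same, and for the nitrogen, the charge on N2 at the transition state of the hydrogen member, -0.32 e, and that at the transition state of the hydroxy member, -0.34 e, are about the same.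

B: Where does each step end?

A: According to the calculation, the reaction energy in electronic energy between the minima at the two ends of the path at ωB97M-V/def2-TZVP//B3LYP-D3(BJ)/def2-SVP in the gas phase for the hydroxy member, 68.5 kcal/mol, is lower than that for the hydrogen member, 73.5 kcal/mol.

B: Another reacting carbon is C3. What is its charge in the two members?

A: The calculation gives that the charge on C3 at the transition state of the hydrogen member, -0.26 e, is more positive than that at the transition state of the hydroxy member, -0.30 e.

B: Does the charge on C3 go along with the barrier here?

A: In this pair the lower barrier in electronic energy above the minimum at the reactant end of the path at ωB97M-V/def2-TZVP//B3LYP-D3(BJ)/def2-SVP in the gas phase goes with the more negative charge on C3 at the transition state.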